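`COC(=O)C[C:6](=[CH2:1])[CH2:3][N+:9](C)(C)[O-:8]`

Two bonds need attention on this drawing, C1-O8 and C3-N9: `COC(=O)C[C:6](=[CH2:1])[CH2:3][N+:9](C)(C)[O-:8]>>COC(=O)C[C:6]([CH2:1][O:8][N:9](C)C)=[CH2:3]`.

The step drawn here, read from left to right, is a [2,3]-Meisenheimer rearrangement of an allylic amine oxide.

On the left stands an amine oxide with a methyl ester at the far end of its carbon chain. N9 carries two methyl groups, O8 and C3, with a formal positive charge on N9 and a formal negative charge on O8; the molecule as a whole is neutral. C3 is a methylene group joined to C6, and C6 is joined by a double bond to the methylene end C1. The third substituent on C6 is a methylene group that leads to the ester group. On the right stands a methyl ester with no formal charges. C1-O8 forms as a new bond, and C3-N9 is lost. O8 links C1 to N9 on this side, and N9 carries three single bonds: one to O8 and one to each methyl group. C1-C6 drops to a single bond, and C6-C3 rises to a double bond. C3 is the methylene end of the product's double bond, and C1 is a methylene group bearing the oxygen.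

The comparison is of electronic energies in the gas phase; a reaction energy is the difference between the reactant and the product, each at its lowest located minimum; the geometries come from B3LYP-D3(BJ)/def2-SVP and stay the same at both levels.

For this step the calculation gives a reaction energy of -14.8 kcal/mol at B3LYP-D3(BJ)/def2-SVP and of -11.0 kcal/mol at ωB97M-V/def2-TZVP: a shift of +3.8 kcal/mol.

Within the class, over 91 counted steps, shifts run from +1.3 kcal/mol to +4.1 kcal/mol in eight cases of ten, with a median of +3.3 kcal/mol; this step is among those counted and lies inside that span.

For a further step in this class, the reaction energy at ωB97M-V/def2-TZVP is estimated as the one at B3LYP-D3(BJ)/def2-SVP plus 3.3 kcal/mol; 2.0 kcal/mol is the margin, as far as that span reaches from the median; what the margin covers is the shift's spread among the counted steps, not the error of either level; in this class the margin exceeds half of the median shift (2.0 kcal/mol against 3.3 kcal/mol): eight of ten counted steps shift the same way, by anything from +1.3 kcal/mol to +4.1 kcal/mol, so the rule gives the direction rather than the size.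

Worked on this step, -14.8 kcal/mol plus 3.3 kcal/mol makes -11.5 kcal/mol; the value computed at ωB97M-V/def2-TZVP is -11.0 kcal/mol; the difference, 0.5 kcal/mol, is inside the margin; without the median shift the two values lie 3.8 kcal/mol apart.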